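`FC(F)(F)c1ccc([C:8]#[N+:2][N-:6][C:1](c2ccccc2)=[O:5])cc1`

Which bonds have to be made and broken at C8, O5, C1, N6 and N2 in `FC(F)(F)c1ccc([C:8]#[N+:2][N-:6][C:1](c2ccccc2)=[O:5])cc1>>FC(F)(F)c1ccc(-[c:8]2[o:5][c:1](-c3ccccc3)[n:6][n:2]2)cc1`?

As drawn, from left to right, this step is a ring closure of an N-acyl nitrile imine to a 1,3,4-oxadiazole.

One bond forms, C8-O5, and no bond is drawn as breaking. C8-N2 is drawn as a triple bond in the reactant and as a double bond in the product. N6-C1 rises to a double bond. C1-O5 drops to a single bond.

Where do the formal charges stand? In the reactant, N2 carries a formal plus charge and N6, its neighbour, a formal minus charge. The product shows a formal charge on neither atom, and both molecules are neutral overall.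

What links the two atoms of the new bond? In the reactant, C8 and O5 stand at the two ends of an open chain of five atoms: C8, N2, N6, C1, O5. The new bond joins those ends, so a five-membered ring closes, with O5 between C8 and C1 and with N2 next to N6.

What sits on the two ring carbons? C8 bears a benzene ring that carries a trifluoromethyl group para to C8. C1 bears an unsubstituted phenyl group. Neither N2 nor N6 carries a substituent, and O5 in the reactant is a carbonyl oxygen bonded to C1 alone.

One level serves throughout, B3LYP-D3(BJ)/def2-SVP, and the energies are electronic; as its zero a barrier has the reactant at its lowest located minimum; no structure was relaxed in a solvent model: each such model acts on the gas-phase geometries as they are.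

In the gas phase this step's barrier is 6.3 kcal/mol; in a conductor-like polarizable continuum model of toluene it is 7.2 kcal/mol, and the shift is +0.9 kcal/mol.

Among the steps counted for the class, 134 in all, the barrier shifts by a median of +0.8 kcal/mol, in eight of ten steps by +0.3 kcal/mol to +1.0 kcal/mol; this step, itself counted, lies within that span.

When a further step of the class is taken up, to get the barrier in the conductor-like model of toluene, add 0.8 kcal/mol to the one in the gas phase, the margin being 0.5 kcal/mol, the span's greatest distance from the median; that margin is on the change of medium alone; the margin of this class is larger than half of its median shift (0.5 kcal/mol against 0.8 kcal/mol): in eight of ten counted steps the barrier shifts the same way, by +0.3 kcal/mol at one end and +1.0 kcal/mol at the other.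

For the step at hand, 6.3 kcal/mol plus 0.8 kcal/mol gives 7.1 kcal/mol; in the conductor-like model of toluene the calculation finds 7.2 kcal/mol; the gap, 0.1 kcal/mol, lies inside the margin; with nothing added the gap would be 0.9 kcal/mol.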